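The azide `FC(F)(F)c1ccc([N:1]=[N+:5]=[N-:8])cc1` carries a benzene ring on N1, and that ring bears a trifluoromethyl group at the position opposite N1. N5 stands in the middle of the azide chain with the formal positive charge, and N8 stands at its free end with the formal negative charge. The alkyne `c1coc([C:7]#[CH:9])n1` has an oxazole ring on C7, joined through the ring carbon that lies between the ring oxygen and the ring nitrogen, while C9 is the terminal carbon and carries one hydrogen. Each partner has two different ends, and the three azide nitrogens and two alkyne carbons can join into a ring of five atoms in two ways.

One path, `FC(F)(F)c1ccc([N:1]=[N+:5]=[N-:8])cc1.c1coc([C:7]#[CH:9])n1>>FC(F)(F)c1ccc(-[n:1]2[n:5][n:8][c:7](-c3ncco3)[cH:9]2)cc1`, forms N1-C9 and N8-C7. C7 ends up bonded to the terminal nitrogen N8, and the path goes by the name substituted carbon at terminal nitrogen; C9 then separates the benzene ring on N1 from the oxazole ring on C7. The rival path, `FC(F)(F)c1ccc([N:1]=[N+:5]=[N-:8])cc1.c1coc([C:7]#[CH:9])n1>>FC(F)(F)c1ccc(-[n:1]2[n:5][n:8][cH:9][c:7]2-c2ncco2)cc1`, forms N1-C7 and N8-C9. C7 is now bonded to N1, the name is substituted carbon at substituted nitrogen, and the two rings sit on neighbouring atoms of the product `FC(F)(F)c1ccc(-n2nncc2-c2ncco2)cc1`.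

The forecaster reasoned that the oxazole ring would pull density out of the triple bond and concentrate the alkyne's accepting character on C9. The forecaster thought that the azide would act mostly as the electron-rich partner, with its donating character mainly on N1. It reasoned that N1 with C9 would be the better-matched pairing. On the rival path the two rings on neighbouring atoms should twist away from each other in the transition structure; that twist would cost conjugation of the oxazole ring and raise the barrier. The forecaster expected that the path with the substituted carbon at the terminal nitrogen would have the lower barrier, and it guessed the size of the gap as well.

Energies are given in electronic energy at ωB97M-V/def2-TZVP//B3LYP-D3(BJ)/def2-SVP in the gas phase and a barrier is counted from the separated molecules, unless something else is named. As to the direction of the gap, the blind forecast that the substituted carbon at terminal nitrogen path would have the lower barrier does not hold: the barrier in electronic energy above the separated molecules at ωB97M-V/def2-TZVP//B3LYP-D3(BJ)/def2-SVP in the gas phase on the substituted carbon at substituted nitrogen path, 18.3 kcal/mol, is lower than that on the substituted carbon at terminal nitrogen path, 19.5 kcal/mol. The blind forecast of 2.0 kcal/mol for the gap by which the substituted carbon at terminal nitrogen path would lie below the other, both barriers taken in electronic energy above the separated molecules at ωB97M-V/def2-TZVP//B3LYP-D3(BJ)/def2-SVP in the gas phase, came out 3.2 kcal/mol too large. In the calculation, the barrier in electronic energy above the separated molecules at ωB97M-V/def2-TZVP//B3LYP-D3(BJ)/def2-SVP in the gas phase of the substituted carbon at terminal nitrogen path lies 1.2 kcal/mol above that of the substituted carbon at substituted nitrogen path. The substituted carbon at substituted nitrogen path is favoured over the substituted carbon at terminal nitrogen path, of the paths computed. Beyond the saddle points lie the products, where the reaction energy in electronic energy between the separate, relaxed molecules of the two sides at ωB97M-V/def2-TZVP//B3LYP-D3(BJ)/def2-SVP in the gas phase on the substituted carbon at terminal nitrogen path, -74.5 kcal/mol, is lower than that on the substituted carbon at substituted nitrogen path, -72.1 kcal/mol.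

The next question concerns the two transition states themselves. By bond order is meant the Wiberg bond order in the IAO basis, by charge the IAO charge, at B3LYP-D3(BJ)/def2-SVP. The transition state is early in both paths, and the two paths are about the same in the mean share of their change in bond order that the two forming bonds have made and the charge on N1, all at the transition state. How evenly the two new bonds of each path develop is a separate matter. On that point, the synchronicity at the transition state of the substituted carbon at substituted nitrogen path, 0.81, is smaller than that at the transition state of the substituted carbon at terminal nitrogen path, 0.97. Bond by bond, N1-C9 and N8-C7 are about equally far along at the transition state of the substituted carbon at terminal nitrogen path.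

The charges on the atoms that receive the new bonds can be set side by side. The alkyne carbon that bears the oxazole ring has a charge of -0.02 e on C7 at the transition state of the substituted carbon at substituted nitrogen path, against a charge of -0.07 e on C7 at the transition state of the substituted carbon at terminal nitrogen path. The other alkyne carbon has a charge of -0.16 e on C9 at the transition state of the substituted carbon at substituted nitrogen path, against a charge of -0.14 e on C9 at the transition state of the substituted carbon at terminal nitrogen path. At the free end of the azide stand a charge of -0.13 e on N8 at the transition state of the substituted carbon at substituted nitrogen path and a charge of -0.11 e on N8 at the transition state of the substituted carbon at terminal nitrogen path. There remains one further pair of barriers, and here the barrier in electronic energy above the separated molecules at B3LYP-D3(BJ)/def2-SVP in the gas phase on the substituted carbon at terminal nitrogen path, 14.4 kcal/mol, is higher than that on the substituted carbon at substituted nitrogen path, 12.2 kcal/mol.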